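`C/[N:5]=[CH:2]/[CH:6]=[C:3](/C1CCC1)[O:8][C:4](C)=O`

On N5 of the reactant sits a methyl group, and on O8 sits an acetyl group whose carbonyl carbon, C4, also carries a methyl group: `C/[N:5]=[CH:2]/[CH:6]=[C:3](/C1CCC1)[O:8][C:4](C)=O>>C[N:5](/[CH:2]=[CH:6]\[C:3](C1CCC1)=[O:8])[C:4](C)=O`. As drawn, from left to right, this step is a 1,5-shift of an acyl group from oxygen to nitrogen. The reactant is an open chain: N5 is double-bonded to C2, C2 is single-bonded to C6, C6 is double-bonded to C3, and C3 bears O8 and a cyclobutyl ring. C2 and C6 each carry one hydrogen. N5-C4 forms and O8-C4 breaks. Along the chain joining N5 to O8, N5-C2 drops to a single bond and C6-C3 drops to a single bond; C2-C6 rises to a double bond and C3-O8 rises to a double bond. The product is a ketone: O8 is now the carbonyl oxygen on C3, next to the cyclobutyl ring, and N5 now bears three carbon substituents, namely the methyl group, the acetyl group and C2, which has its new double bond to C6. Electronic energies in the gas phase, barriers from the reactant at its lowest located minimum; both levels on geometries from B3LYP-D3(BJ)/def2-SVP. This step's barrier is 9.4 kcal/mol at B3LYP/def2-SVP and 8.7 kcal/mol at B3LYP-D3(BJ)/def2-SVP: it moves by -0.7 kcal/mol. Over 146 steps of the class, computed alike, that change has a median of -3.3 kcal/mol; its middle eight tenths run from -4.8 kcal/mol to -0.8 kcal/mol: this step lies over the upper end of that span. Take the barrier at B3LYP/def2-SVP of a next step computed alike and add the median of its class; the barrier at B3LYP-D3(BJ)/def2-SVP should lie within 2.5 kcal/mol of that: it held in eight of ten or more of these steps. If nothing is added, this step's barrier at B3LYP/def2-SVP is 0.7 kcal/mol off the one at B3LYP-D3(BJ)/def2-SVP; the sum with the median, 6.1 kcal/mol, is 2.6 kcal/mol off, outside the allowance; for this one step adding the median widens the miss. This step is one of the 146 steps counted.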